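What sits on the reacting atoms of `C1CC1[N+:6]([CH-:4][CH:8]=[CH2:3])=[CH2:2]>>C1CC1[N:6]1[CH:4]=[CH:8][CH2:3][CH2:2]1`? N6 bears the positive charge and a cyclopropyl group, and it is joined by a double bond to the methylene end C2 and by a single bond to C4. C4 is a CH carbon with the negative charge, and it bears the vinyl group made up of C8 and the methylene end C3.

As drawn, from left to right, this step is a 1,5-electrocyclisation of a C-vinyl azomethine ylide.

Which bonds change between the labelled atoms? C2-C3 forms, the one new bond of the step. C4-C8 rises to a double bond. N6-C2 drops to a single bond, and C8-C3 drops to a single bond.

What is the product? It is a neutral molecule with a five-membered ring of N6, C4, C8, C3 and C2, in which C3 and C2 are methylene carbons.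

Each barrier stands above the reactant at its lowest located minimum; the level is B3LYP-D3(BJ)/def2-SVP throughout, and the kind of energy is electronic; every structure stays as optimised in the gas phase; a solvent model changes the energy alone.

In a conductor-like polarizable continuum model of acetonitrile this step's barrier is 11.2 kcal/mol; in the SMD (solvation model based on density) continuum model of acetonitrile it is 10.6 kcal/mol; the shift with the change of model is -0.6 kcal/mol.

Looking at all 169 counted steps of this class, a median shift of -0.5 kcal/mol is found, and a span of -0.6 kcal/mol to -0.3 kcal/mol for eight of ten; this step, itself counted, lies at the lower edge of that span.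

For a further step that belongs to this class, take 0.5 kcal/mol off the value in the conductor-like model of acetonitrile, and the result estimates that step's barrier in the SMD model of acetonitrile; the margin on that is 0.2 kcal/mol, the farthest that the span runs from its median; the margin is on the shift alone, not on how true either model is.

With this step's own numbers the rule reads 11.2 kcal/mol less 0.5 kcal/mol, or 10.7 kcal/mol; in the SMD model of acetonitrile the calculation finds 10.6 kcal/mol, a distance of 0.1 kcal/mol, inside the margin; had nothing been taken off, 0.6 kcal/mol would lie between the two.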